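`[H]/N=[CH:3]\[CH:2](C)/[C:7](O)=[CH:1]/C`

On seeing the two structures, the forecaster reasoned that reactant and product should be close to mirror copies of each other. The forecaster pictured C1 and C2 as two like carbons on either side of C7. A shift between two such like positions should, it reasoned, have a transition state that is central. The forecaster expected C3 to bridge the two carbons at about equal distances.

What can be read off the drawing without any calculation? The reactant is `[H]/N=[CH:3]\[CH:2](C)/[C:7](O)=[CH:1]/C` and the product is `[H]/N=[CH:3]\[CH:1](C)/[C:7](O)=[CH:2]\C`. C3 is the imine carbon. C2-C3 breaks and C3-C1 forms. C7 bears the hydroxyl group and is bonded to both C1 and C2, so the reacting atoms C3, C2, C7 and C1 make a ring of four at the saddle point.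

How high would the climb be? The forecaster thought that a shift of this kind is hard in itself, because the moving carbon could not bond well to both carbons at once. It reasoned that the hydroxyl group on C7 and the imine nitrogen next to C3 would allow some separation of charge, and that this would bring the barrier down. The forecaster concluded that both changing bonds would be stretched but not severed at the transition state.

Now to what has to be known. What are the two distances in the one picture at the saddle point? The calculation gives C3-C1 at 2.10 Å and C2-C3 at 2.10 Å at the transition state. A length alone does not say what bonding is left, and for that a definition is needed: by bond order is meant the Wiberg bond order in the IAO basis, by charge the IAO charge, at B3LYP-D3(BJ)/def2-SVP on the data set's geometries. With it the calculation gives C3-C1 with a bond order of 0.35 at the transition state and C2-C3 with a bond order of 0.35. The two bonds of C7 come next, and the calculation gives C2-C7 with a bond order of 1.20 and C7-C1 with a bond order of 1.22. What share of its change has each bond to C3 made? Here C3-C1 has made 35% of its change in bond order, and C2-C3 has made 66% of its change in bond order. For the pair, the two forming and breaking bonds have made 50% of their change in bond order on average. Where does the charge sit? The calculation gives 0.10 e on C3, -0.26 e on C2 and -0.22 e on C1.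

Before any energy, the convention has to be fixed: barriers are counted from the reactant as the data set optimised it on its own; unless something else is named they are given in electronic energy, in the gas phase, at B3LYP-D3/TZVP. The energies are the RGD1 data set's own, at B3LYP-D3/TZVP; the set assigned the saddle point to this reaction with a trained classifier and reports no path followed from it at a DFT level; bond orders and charges are ours, at B3LYP-D3(BJ)/def2-SVP on the data set's geometries. How high is the saddle point? The calculation gives a 65.0 kcal/mol barrier in electronic energy at B3LYP-D3/TZVP in the gas phase (above the reactant as the data set optimised it on its own). How do the two sides compare? The calculation gives a reaction energy in electronic energy at B3LYP-D3/TZVP in the gas phase (between the molecules of the two sides, each as the data set optimised it on its own) that comes to -0.1 kcal/mol. For the way back it gives a reverse barrier of 65.0 kcal/mol in electronic energy at B3LYP-D3/TZVP in the gas phase (above the product as the data set optimised it on its own).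

Then the verdicts, item by item. On the place of the transition state: the blind forecast that the transition state would be central holds: the transition state is central. On the forming bond: the blind forecast of 2.20 Å for C3-C1 at the transition state came out 0.10 Å too long, which counts as a hit. On the breaking bond: the forecast of 2.20 Å for C2-C3 came out 0.10 Å too long, which counts as a hit. On the barrier: the blind forecast of 45.0 kcal/mol for the barrier in electronic energy at B3LYP-D3/TZVP in the gas phase (above the reactant as the data set optimised it on its own) came out 20.0 kcal/mol too low.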